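`C1[CH:3]=[CH:2][CH:7]=[CH:8]1.CO/[CH:6]=[CH:1]/C=O`

Let us start with the bonds. Two new bonds have to be made: C3-C6 forms and C8-C1 forms. You can read the partners straight from the drawings. The diene is `C1=CCC=C1`, a ring of five carbons, written with labels as `C1[CH:3]=[CH:2][CH:7]=[CH:8]1`. The other partner is `CO/C=C/C=O`, with labels `CO/[CH:6]=[CH:1]/C=O`; C6 bears the methoxy group and C1 bears the aldehyde group.

What else has to change? In the diene, C3-C2 drops to a single bond and C7-C8 drops to a single bond, while C2-C7 rises to a double bond. In the other partner, C6-C1 drops to a single bond. The product is `CO[C@@H]1[C@@H](C=O)[C@@H]2C=C[C@H]1C2`, a bicyclic skeleton that keeps one carbon-carbon double bond, with the methoxy and aldehyde groups on neighbouring carbons.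

What does the saddle point look like? The reacting atoms form a ring of six atoms there, the diene is s-cis, and the approach is exo. This saddle point and the minima on both sides were optimised at B3LYP-D3(BJ)/def2-SVP in the gas phase. Each of the other levels is a single point on those geometries.

Now you can put the questions. How high is the barrier? How does the number change when you go to another level? What does the dispersion term do here?

Before any energy, the convention: energies are given in electronic energy at B3LYP-D3(BJ)/def2-SVP in the gas phase, unless something else is named, and a barrier is counted from the separated molecules.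

Begin with the dispersion term, which separates the geometry's own level from its plain parent: at B3LYP-D3(BJ)/def2-SVP, in electronic energy, the D3(BJ) dispersion term lowers the barrier, counted from the separated molecules, by 10.1 kcal/mol.

What happens on going to another level altogether? Take them one name at a time. For the Minnesota level, set against B3LYP-D3(BJ)/def2-SVP, M06-2X/6-311+G(d,p)//B3LYP-D3(BJ)/def2-SVP raises the barrier, counted from the separated molecules, by 3.4 kcal/mol, both in electronic energy in the gas phase.

Next come the three levels that share a range-separated name, one basis set after another. With the split-valence set, set against B3LYP-D3(BJ)/def2-SVP, ωB97X-D/def2-SVP//B3LYP-D3(BJ)/def2-SVP raises the barrier, counted from the separated molecules, by 3.1 kcal/mol, both in electronic energy in the gas phase. With the Pople set, set against B3LYP-D3(BJ)/def2-SVP, ωB97X-D/6-311+G(d,p)//B3LYP-D3(BJ)/def2-SVP raises the barrier, counted from the separated molecules, by 5.6 kcal/mol, both in electronic energy in the gas phase. With the triple-zeta set, set against B3LYP-D3(BJ)/def2-SVP, ωB97X-D/def2-TZVP//B3LYP-D3(BJ)/def2-SVP raises the barrier, counted from the separated molecules, by 7.7 kcal/mol, both in electronic energy in the gas phase.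

Those are the shifts. And the barriers themselves? Here you have the whole row for this one saddle point: on the geometries optimised at B3LYP-D3(BJ)/def2-SVP, the saddle point's and those of the minima on both sides, the barrier in electronic energy above the separated molecules in the gas phase comes to 15.3 kcal/mol at B3LYP-D3(BJ)/def2-SVP, 25.3 kcal/mol at B3LYP/def2-SVP, 18.6 kcal/mol at M06-2X/6-311+G(d,p), 20.9 kcal/mol at ωB97X-D/6-311+G(d,p), 18.3 kcal/mol at ωB97X-D/def2-SVP and 22.9 kcal/mol at ωB97X-D/def2-TZVP.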